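In `C[C@@H:4](c1ccco1)/[CH:5]=[CH:6]\[CH:1]=[CH2:8]>>C/[C:4](c1ccco1)=[CH:5]/[CH:6]=[CH:1]\[CH3:8]`, the bond H4-C8 has to be made and the bond H4-C4 has to be broken. The step drawn here, read from left to right, is a [1,5]-sigmatropic hydrogen shift. The reactant is an open-chain conjugated diene. Its two double bonds lie between C5 and C6 and between C1 and C8, joined by the C6-C1 single bond, and C8 is a terminal methylene carbon bearing two hydrogens. C4 stands at the other end of the diene, attached to C5, and it is a saturated carbon with four different substituents: H4, a methyl group, C5 and a furan ring. The furan is a five-membered ring with one oxygen atom, attached to C4 through the ring carbon next to that oxygen, and none of its bonds is among those that change. C4 is a stereocentre as drawn, and the C5-C6 double bond is drawn with C4 and C1 cis to each other. The five carbons C4, C5, C6, C1 and C8 form the chain that H4 spans, from one end to the other. Along that chain C4-C5 rises to a double bond and C6-C1 rises to a double bond, while C5-C6 drops to a single bond and C1-C8 drops to a single bond. In the product, C8 is a methyl carbon holding the former H4, and C4 is an alkene carbon bearing the methyl group and the furan ring and no hydrogen, so the stereocentre is gone. The new C6-C1 double bond is drawn with C5 and C8 cis. The geometries come from B3LYP-D3(BJ)/def2-SVP; the barriers, electronic energies in the gas phase, count from the reactant at its lowest located minimum. At M06-2X/def2-TZVP this step's barrier is 36.8 kcal/mol, at ωB97M-V/def2-TZVP 37.1 kcal/mol: a move by +0.3 kcal/mol. That move has a median of +0.2 kcal/mol in its class (502 steps computed alike) and runs from -0.4 kcal/mol to +1.0 kcal/mol in eight of ten: this step lies inside that span. Between M06-2X/def2-TZVP and ωB97M-V/def2-TZVP the class's median move is small, +0.2 kcal/mol: on a next step of this class computed alike it is the allowance that counts: 0.8 kcal/mol around the barrier at M06-2X/def2-TZVP with the median added, as in eight of ten or more of these steps. For this step the sum is 37.0 kcal/mol and the barrier at ωB97M-V/def2-TZVP 37.1 kcal/mol: 0.1 kcal/mol apart, within the allowance.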